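Start with the drawing: `C[Si](C)(C)C[C:4](=[CH2:3])[CH-:7][N+:2]#[C:1]C>>C[Si](C)(C)C[C:4]1=[CH:7][N:2]=[C:1](C)[CH2:3]1`. C1 carries a methyl group and is bound to N2 by a triple bond. C3 is a bare methylene end, doubly bound to C4, and C4 also holds the trimethylsilylmethyl group. C7 links C4 to N2, with a formal negative charge on C7 and a formal positive charge on N2. The step drawn here, read from left to right, is a 1,5-electrocyclisation of a C-vinyl nitrile ylide.

What has to change? C1-C3 forms. The product is a neutral five-membered ring with one nitrogen in it. C4-C3 drops to a single bond and C7-C4 rises to a double bond. C1-N2 is drawn triple on the left and double on the right. Nothing breaks outright.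

How close do C1 and C3 come on the way to the saddle point? The optimised structure has a C1-C3 distance of 2.44 Å at the transition state, against a C1-C3 distance of 1.51 Å at the product end of the path. By bond order is meant the Wiberg bond order in the IAO basis, by charge the IAO charge, at B3LYP-D3(BJ)/def2-SVP. How much of the new bond exists at that point? The calculation finds C1-C3 with a bond order of 0.31 at the transition state, and C1-C3 has covered 24% of the way to its product bond order.

What of the bonds along the chain? The structure shows C4-C3 with a bond order of 1.54 and C7-C4 with a bond order of 1.29. It also shows C1-N2 with a bond order of 1.92 and C7-N2 with a bond order of 1.40. Does the chain shift its bonds ahead of the ring closure, or does everything move in one go? This is an early transition state, and along the path the bonds change in one stage.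

Which end of the new bond takes on charge during the approach? The calculation shows C1 with a charge of -0.03 e at the reactant end of the path and then C1 with a charge of 0.04 e at the transition state. At the other end it shows C3 with a charge of -0.35 e at the reactant end of the path and then C3 with a charge of -0.36 e at the transition state.

Now the cost of all this, and where the step ends up. Energies are given in electronic energy at ωB97M-V/def2-TZVP//B3LYP-D3(BJ)/def2-SVP in the gas phase, unless something else is named, and a barrier is counted from the reactant at its lowest located minimum. The climb comes out as an 11.1 kcal/mol barrier in electronic energy above the reactant at its lowest located minimum at ωB97M-V/def2-TZVP//B3LYP-D3(BJ)/def2-SVP in the gas phase. The step finishes with a reaction energy of -48.5 kcal/mol in electronic energy between the separate, relaxed molecules of the two sides at ωB97M-V/def2-TZVP//B3LYP-D3(BJ)/def2-SVP in the gas phase.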